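`[H]/N=[C:1](/[O:8]N)[CH2:6][O:2]N`

What is drawn? C1 is an imine carbon. It bears a double bond to nitrogen, an aminooxy group through O8, and the methylene carbon C6. C6 bears the second aminooxy group through O2. That is my starting picture, and I commit to it. The step is `[H]/N=[C:1](/[O:8]N)[CH2:6][O:2]N>>[H]/N=[C:1](\[O:2]N)[CH2:6][O:8]N`. I read the bond list off the labels. C1-O8 breaks. C6-O2 breaks. C6-O8 forms. C1-O2 forms. Each oxygen trades one carbon for the other, and the reacting atoms C1, O2, C6 and O8 form a ring of four atoms at the transition state.

Before any number, I set out what a forecaster reasoned from these structures. The forecaster judged that each carbon would have to share partial bonds to two oxygens at once. It judged that the electron count of such an exchange would be unfavourable. It expected the imine nitrogen to help C1 as O8 departs, and it expected no such help at C6. The forecaster judged that the ring and the electron count would outweigh the help from nitrogen. The forecaster reasoned, mistakenly, that identical migrating groups would make the exchange degenerate; the drawn step keeps the constitution but turns the E imine into its Z isomer. It concluded that the transition state would be central. It reasoned that C1-O8 and C6-O8 would change together. It pictured a path in one stage, with one transition state and no intermediate.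

Now the calculation. Barriers are counted from the minimum at the reactant end of the path; unless something else is named they are given in electronic energy, in the gas phase, at B3LYP-D3(BJ)/def2-SVP. By bond order is meant the Wiberg bond order in the IAO basis, by charge the IAO charge. I watch C1-O8 and C6-O2, the two bonds that break. 3% into the stretch of the path in which the bonds change, the electronic energy at B3LYP-D3(BJ)/def2-SVP in the gas phase stands at 24.0 kcal/mol above the minimum at the reactant end of the path; C6-O8 is 2.25 Å long (bond order 0.04), C1-O2 is 2.42 Å long (0.03), C6-O2 is 1.40 Å long (0.95), C1-O8 is 1.60 Å long (0.82).

Where does the transition state lie? The transition state comes at 47% of the stretch of the path in which the bonds change. How high is that saddle? One calculation shows a 95.5 kcal/mol barrier in electronic energy above the minimum at the reactant end of the path at ωB97M-V/def2-TZVP//B3LYP-D3(BJ)/def2-SVP in the gas phase. The optimised path itself has a 92.1 kcal/mol barrier in electronic energy above the minimum at the reactant end of the path at B3LYP-D3(BJ)/def2-SVP in the gas phase. The blind forecast of 65.0 kcal/mol for the barrier in electronic energy above the minimum at the reactant end of the path at B3LYP-D3(BJ)/def2-SVP in the gas phase lies 27.1 kcal/mol under the calculated value.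

How far have the four bonds moved at the saddle? The blind forecast that the transition state would be central holds: the four forming and breaking bonds have made 49% of their change in bond order at the transition state, on average: by that measure (under 40% early, over 60% late) it is central; where it lies on the way, in per cent of the stretch, is another measure.

Do C1-O8 and C6-O8 change together? The blind forecast that the two bonds would change together along the path does not hold: along the path C6-O8 lags behind C1-O8. I pin that down bond by bond. C1-O8 reaches half of its change at 27% of the stretch of the path in which the bonds change, and C6-O8 reaches half of its change at 51% of that stretch. For the other pair, C6-O2 reaches half of its change at 43% of that stretch, and C1-O2 reaches half of its change at 70% of that stretch.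

Next, the shape of the path. The blind forecast that the path would run in one stage holds: the path runs in one stage.

I go on to C6-O8 and C6-O2 on the methylene carbon. 50% into the stretch of the path in which the bonds change, the electronic energy at B3LYP-D3(BJ)/def2-SVP in the gas phase stands at 91.5 kcal/mol above the minimum at the reactant end of the path; C6-O8 is 1.82 Å long (bond order 0.49), C1-O2 is 2.15 Å long (0.22), C6-O2 is 1.92 Å long (0.35), C1-O8 is 2.13 Å long (0.17). At 50% of that stretch the path is not yet at its end: the energy there lies 94.1 kcal/mol above the minimum at the product end of the path. The calculation gives a reaction energy in electronic energy between the minima at the two ends of the path at B3LYP-D3(BJ)/def2-SVP in the gas phase that comes to -2.6 kcal/mol.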